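Let us put on the board what the forecaster could see: the two drawn structures, the list of bonds that change, and the question. It saw no geometry of the saddle point, no bond order, no energy.

The reactant is `[H]/N=[C:2]1\N[CH:5]1/[C:6](N)=[N:9]/C`. C2 and C5 share a three-membered ring with a nitrogen that bears a hydrogen. C2 also carries a double bond to an imino nitrogen outside the ring. C5 is bonded to C6, and C6 holds an amino group and a double bond to N9, the nitrogen with the methyl group. The product is `[H]/N=[c:2]1\[nH][cH:5][c:6](N)[n:9]1C`, a five-membered ring. Between the two drawings N9-C2 forms and C2-C5 breaks. The reacting atoms N9, C2, C5 and C6 make up a ring of four atoms at the transition state.

Now the forecast. The forecaster reasoned that N9 would act as a nucleophile toward C2, since the short link through C6 should keep the two atoms near each other. It reasoned that giving up the small ring would favour the product, and that the conjugated five-membered ring would favour it again. The forecaster thought the amino group on C6 should make N9 a better nucleophile. It argued that the charge building on C5 would be spread into the neighbouring amidine unit. The forecaster concluded that an attack inside one molecule should meet a barrier that it called moderate. It pictured bond making and bond breaking in one event, so the transition state should be central. The forecaster assumed that the two changing distances would be alike there.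

The RGD1 data set reports no path followed from this saddle point at a DFT level; it assigned the saddle point to this reaction with a trained classifier. The saddle point and the energies are the set's: electronic energies at B3LYP-D3/TZVP in the gas phase, each side as the set optimised it. Ours, at B3LYP-D3(BJ)/def2-SVP on the set's geometries, are the bond orders (Wiberg, IAO basis) and the IAO charges.

We turn to the geometry at the saddle point, where the calculation gives 1.81 Å for N9-C2 and 1.69 Å for C2-C5 at the transition state. In bond orders the calculation gives an N9-C2 bond order of 0.51 and a C2-C5 bond order of 0.60. On how far each has come: N9-C2 has made 47% of its change in bond order, and C2-C5 has made 36% of its change in bond order. For the pair, on average the two forming and breaking bonds stand at 41% of their change in bond order. The other two sides of the four-atom ring show an N9-C6 bond order of 1.45 and a C6-C5 bond order of 1.14. On the atoms the calculation puts -0.25 e on N9, 0.34 e on C2 and -0.21 e on C5.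

How high is the climb? The calculation gives a 51.3 kcal/mol barrier above the reactant. For the change between the two sides it gives a -32.3 kcal/mol reaction energy. For the way back the calculation gives a reverse barrier above the product that comes to 83.6 kcal/mol.

We go through the items one by one. On the position of the transition state: the blind forecast that the transition state would be central holds: the transition state is central. On the forming bond: the blind forecast of 2.05 Å for N9-C2 at the transition state was 0.24 Å too long. On the breaking bond: the forecast of 2.05 Å for C2-C5 was 0.36 Å too long. On the height: the blind forecast of 24.0 kcal/mol for the barrier was 27.3 kcal/mol too low.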